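The forecaster could see the drawn structures, the list of bonds that change, and the method that would be applied. It could see no energy, no length and no bond order from the calculation.

What do the structures say? The reactant `C[C:8](=O)[CH:6](C)C[C:9](=O)[OH:1]` carries a ketone carbon C8 and an acid carbon C9, both reached from the carbon C6, which also bears a methyl group. In the step `C[C:8](=O)[CH:6](C)C[C:9](=O)[OH:1]>>C[CH:6]1C[C:9]1=O.C[C:8](=O)[OH:1]` the bond C6-C8 breaks and the bond C9-O1 breaks. The bond C6-C9 forms and the bond C8-O1 forms. The products are the three-membered cyclic ketone `CC1CC1=O` and `CC(=O)O`. The reacting atoms form a ring of four atoms at the transition state.

How high did the forecaster think the climb would be? The forecaster reasoned that a four-membered array with no hydrogen among the moving atoms would align its orbitals poorly. It reasoned that a carbon-carbon single bond would have to be cleaved with neither polar nor radical help, so the barrier should be very high.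

Where on the path would the saddle point lie? The forecaster judged that the small ring with its carbonyl group would be costly to close. It thought that the comfortable acid fragment could not pay for this, so the step should be strongly uphill. From an uphill step the forecaster inferred that the transition state should be late.

What of the two forming bonds? The forecaster expected C6-C9 to be partially made at the saddle point. It expected C8-O1 to be the shorter of the two, because a carbon-oxygen bond would be shorter at full length and the lone pairs of the oxygen should begin bonding from farther out.

Now the calculated geometry, beginning with the carbon-carbon bond that closes the ring. The optimised saddle point has C6-C9 measuring 1.88 Å at the transition state, and the same bond ends as C6-C9 measuring 1.46 Å at the product end of the path. The blind forecast of 2.05 Å for C6-C9 at the transition state was 0.17 Å too long.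

The carbon-oxygen bond to the ketone carbon is the next question. Here the structure shows C8-O1 measuring 1.55 Å, on its way to C8-O1 measuring 1.33 Å at the product end of the path. For this distance, the blind forecast of 1.85 Å for C8-O1 at the transition state was 0.30 Å too long.

The two breaking bonds complete the ring of four. The calculation finds C6-C8 measuring 2.31 Å and C9-O1 measuring 1.82 Å. The saddle point carries a single imaginary frequency of 563i cm-1, and the path has a single stage.

How much does the climb cost? A convention comes before any energy: the level is ωB97M-V/def2-TZVP//B3LYP-D3(BJ)/def2-SVP in the gas phase and the energies are given in electronic energy, unless something else is named; a barrier is counted from the minimum at the reactant end of the path. Between the two ends of the path lies a 35.8 kcal/mol reaction energy in electronic energy between the minima at the two ends of the path at ωB97M-V/def2-TZVP//B3LYP-D3(BJ)/def2-SVP in the gas phase. The top of the path corresponds to a barrier in electronic energy above the minimum at the reactant end of the path at ωB97M-V/def2-TZVP//B3LYP-D3(BJ)/def2-SVP in the gas phase that comes to 97.7 kcal/mol. The blind forecast of 78.0 kcal/mol for the barrier in electronic energy above the minimum at the reactant end of the path at ωB97M-V/def2-TZVP//B3LYP-D3(BJ)/def2-SVP in the gas phase was 19.7 kcal/mol too low.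

How far have the bonds come at the top? For what follows, the charges are IAO charges and the bond orders are of Wiberg's kind, in the IAO basis, at B3LYP-D3(BJ)/def2-SVP. On that scale C6-C8 has made 72% of its change in bond order at the transition state, and C6-C9 has made 43% of its change in bond order. Over the whole set, the four forming and breaking bonds have made 60% of their change in bond order on average. As to the place of the saddle point on the path, the blind forecast that the transition state would be late does not hold: the saddle point is central.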